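`COC(OC)/[CH:3]=[CH:6]/[CH:5]=[CH:8]\[CH:4]=[C:1]=O`

Take the structures first. C3 sits at one end of the unsaturated chain and bears a carbon that carries two methoxy groups. C1 sits at the other end; it is the central carbon of the ketene, double-bonded to oxygen and to C4. Next to C3 stands C6, and next to C1 stands C4, each with a single hydrogen. The reaction as drawn is `COC(OC)/[CH:3]=[CH:6]/[CH:5]=[CH:8]\[CH:4]=[C:1]=O>>COC(OC)[C@@H:3]1[CH:6]=[CH:5][CH:8]=[CH:4][C:1]1=O`.

The step drawn here, read from left to right, is a six-electron ring closure of a dienylketene to a cyclohexa-2,4-dienone.

The C1-C3 bond forms. C4-C8 rises to a double bond. C5-C6 rises to a double bond. C1-C4, C8-C5 and C6-C3 each drop to a single bond. The product holds a six-membered ring.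

How high is the saddle point between these two structures? Which kind of energy is being quoted, and from which minimum is it counted? A sceptic wants the terms settled before any figure. Here barriers are counted from the reactant at its lowest located minimum; unless something else is named they are given in electronic energy, in the gas phase, at ωB97M-V/def2-TZVP//B3LYP-D3(BJ)/def2-SVP. On those terms the calculation gives the saddle point a barrier in electronic energy above the reactant at its lowest located minimum at ωB97M-V/def2-TZVP//B3LYP-D3(BJ)/def2-SVP in the gas phase that comes to 11.3 kcal/mol.

That figure is bare electronic energy, and what has to be known next is what vibration does to it. Zero-point energy is the vibrational energy that a molecule keeps even at absolute zero. With that term in place, the climb comes out as a barrier in electronic energy with zero-point energy above the reactant at its lowest located minimum at ωB97M-V/def2-TZVP//B3LYP-D3(BJ)/def2-SVP in the gas phase that comes to 11.5 kcal/mol. Going from electronic energy to electronic energy with zero-point energy at B3LYP-D3(BJ)/def2-SVP in the gas phase moves the barrier, counted from the reactant at its lowest located minimum, by 0.2 kcal/mol, which counts as about the same.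

What does enthalpy make of it? The computed count brings a barrier in enthalpy above the reactant at its lowest located minimum at ωB97M-V/def2-TZVP//B3LYP-D3(BJ)/def2-SVP in the gas phase that comes to 10.7 kcal/mol. Going from electronic energy to enthalpy at B3LYP-D3(BJ)/def2-SVP in the gas phase moves the barrier, counted from the reactant at its lowest located minimum, by 0.7 kcal/mol, which counts as about the same.

And free energy, in its harmonic form? The calculation arrives at a barrier in free energy (harmonic, 1 atm) above the reactant at its lowest located minimum at ωB97M-V/def2-TZVP//B3LYP-D3(BJ)/def2-SVP in the gas phase that comes to 13.4 kcal/mol. Going from electronic energy to free energy (harmonic, 1 atm) at B3LYP-D3(BJ)/def2-SVP in the gas phase raises the barrier, counted from the reactant at its lowest located minimum, by 2.0 kcal/mol.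

Does the treatment of low modes change that figure? The answer comes as a barrier in free energy (low modes after Grimme, 1 atm) above the reactant at its lowest located minimum at ωB97M-V/def2-TZVP//B3LYP-D3(BJ)/def2-SVP in the gas phase that comes to 12.8 kcal/mol. Going from electronic energy to free energy (low modes after Grimme, 1 atm) at B3LYP-D3(BJ)/def2-SVP in the gas phase raises the barrier, counted from the reactant at its lowest located minimum, by 1.5 kcal/mol.

The standard state remains to be asked about. For it, the computed values are a barrier in free energy (harmonic, 1 M) above the reactant at its lowest located minimum at ωB97M-V/def2-TZVP//B3LYP-D3(BJ)/def2-SVP in the gas phase that comes to 13.4 kcal/mol and a barrier in free energy (low modes after Grimme, 1 M) above the reactant at its lowest located minimum at ωB97M-V/def2-TZVP//B3LYP-D3(BJ)/def2-SVP in the gas phase that comes to 12.8 kcal/mol.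

From where is the count made? The saddle point also stands at a barrier in electronic energy above the minimum at the reactant end of the path at ωB97M-V/def2-TZVP//B3LYP-D3(BJ)/def2-SVP in the gas phase that comes to 9.3 kcal/mol.

Where does the step lead? The step has a reaction energy in electronic energy between the minima at the two ends of the path at B3LYP-D3(BJ)/def2-SVP in the gas phase that comes to -25.8 kcal/mol. The same step has a reaction energy in electronic energy between the minima at the two ends of the path at ωB97M-V/def2-TZVP//B3LYP-D3(BJ)/def2-SVP in the gas phase that comes to -26.1 kcal/mol.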